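`Cl[C:2]1=[C:7](c2ccccc2)[O:9][C:8](=[O:6])[C:3]1=[O:10]`

Two bonds have to break: O9-C8 and C8-C3. No bond forms between atoms that were apart. The starting material `[O:6]=[C:8]1[O:9][C:7](c2ccccc2)=[C:2](Cl)[C:3]1=[O:10]` is a five-membered ring holding one oxygen, with a chlorine on one ring carbon and a phenyl group on its neighbour. In the labels, C8 lies between O9 and C3 and carries O6, while C3 carries O10 and is bonded to C2. Cutting O9-C8 and C8-C3 releases C8 and O6 as `[C-]#[O+]`. C8-O6 rises to a triple bond and, in the remaining atoms, O9-C7 rises to a double bond, C2-C7 drops to a single bond and C3-C2 rises to a double bond. That fragment is `[O:10]=[C:3]=[C:2](Cl)[C:7](=[O:9])c1ccccc1`, with the chlorine on C2 and the phenyl group on C7. One molecule goes in and two come out.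

A chemist planning with this ring asks for one figure for the barrier. How high is the climb? From which point is it counted? And how far does the figure move when the method or the medium changes?

Energies are given in electronic energy at ωB97M-V/def2-TZVP//B3LYP-D3(BJ)/def2-SVP in the gas phase, unless something else is named, and a barrier is counted from the reactant at its lowest located minimum. Counted this way, the step has a barrier of 33.2 kcal/mol in electronic energy above the reactant at its lowest located minimum at ωB97M-V/def2-TZVP//B3LYP-D3(BJ)/def2-SVP in the gas phase. The path itself also begins at a minimum, a starting point of its own. From there the step has a barrier of 33.2 kcal/mol in electronic energy above the minimum at the reactant end of the path at ωB97M-V/def2-TZVP//B3LYP-D3(BJ)/def2-SVP in the gas phase.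

Now the method. Any of the next figures can turn up quoted as the barrier of this one saddle point. Keeping the structures of the saddle point and of the minima on both sides as B3LYP-D3(BJ)/def2-SVP gave them, the barrier in electronic energy above the reactant at its lowest located minimum in the gas phase is 35.5 kcal/mol at B3LYP-D3(BJ)/def2-SVP, 34.3 kcal/mol at B3LYP-D3(BJ)/6-31G(d), 31.8 kcal/mol at B3LYP-D3(BJ)/def2-TZVP, 36.0 kcal/mol at ωB97X-D/def2-TZVP and 33.2 kcal/mol at ωB97M-V/def2-TZVP. Taken one at a time, going from B3LYP-D3(BJ)/def2-SVP to B3LYP-D3(BJ)/6-31G(d)//B3LYP-D3(BJ)/def2-SVP, in electronic energy in the gas phase, lowers the barrier, counted from the reactant at its lowest located minimum, by 1.2 kcal/mol, and going from B3LYP-D3(BJ)/def2-SVP to B3LYP-D3(BJ)/def2-TZVP//B3LYP-D3(BJ)/def2-SVP, in electronic energy in the gas phase, lowers the barrier, counted from the reactant at its lowest located minimum, by 3.7 kcal/mol. One comparison remains: going from B3LYP-D3(BJ)/def2-SVP to ωB97X-D/def2-TZVP//B3LYP-D3(BJ)/def2-SVP, in electronic energy in the gas phase, moves the barrier, counted from the reactant at its lowest located minimum, by 0.5 kcal/mol, which counts as about the same.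

The medium comes last, on the geometry's own method, with two solvents and two models for each. Going from the gas phase to a conductor-like polarizable continuum model of acetonitrile at B3LYP-D3(BJ)/def2-SVP, in electronic energy, raises the barrier, counted from the reactant at its lowest located minimum, by 2.9 kcal/mol, and going from the gas phase to the SMD (solvation model based on density) continuum model of acetonitrile at B3LYP-D3(BJ)/def2-SVP, in electronic energy, raises the barrier, counted from the reactant at its lowest located minimum, by 4.0 kcal/mol. For the other solvent, going from the gas phase to a conductor-like polarizable continuum model of toluene at B3LYP-D3(BJ)/def2-SVP, in electronic energy, raises the barrier, counted from the reactant at its lowest located minimum, by 1.5 kcal/mol, and going from the gas phase to the SMD (solvation model based on density) continuum model of toluene at B3LYP-D3(BJ)/def2-SVP, in electronic energy, raises the barrier, counted from the reactant at its lowest located minimum, by 2.7 kcal/mol.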